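`C[n:9]1[n:7][c:6](-c2ccc(Br)cc2)[o:1][c:4]1=O`

Look for the bonds that have to be made and broken, C6-O1 and N9-C4 among them, in this reaction: `C[n:9]1[n:7][c:6](-c2ccc(Br)cc2)[o:1][c:4]1=O>>C[N-:9][N+:7]#[C:6]c1ccc(Br)cc1.O=[C:4]=[O:1]`. The step drawn here, read from left to right, is a loss of carbon dioxide from a 1,3,4-oxadiazol-2(3H)-one to a nitrile imine.

What do you have on the left? One molecule, `C[n:9]1[n:7][c:6](-c2ccc(Br)cc2)[o:1][c:4]1=O`, built on a five-membered ring of N9, N7, C6, O1 and C4. Walk round that ring with me. N9 carries the methyl group and is joined to N7 and to C4. N7 is joined to C6 by the double bond of the ring. C6 carries a para-bromophenyl group and is joined to O1. O1 links C6 to C4, and C4 carries the carbonyl oxygen outside the ring, the one reacting-side oxygen without a label.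

Which bonds are broken? Two: C6-O1 and N9-C4. Both are ring bonds, so the ring is cut at two places. That separates C4, O1 and the carbonyl oxygen from the other three ring atoms.

And which bonds are made? You will find no new bond between atoms that were apart in the reactant. What you find instead are two bonds that gain order: C4-O1 rises to a double bond, and C6-N7 rises to a triple bond.

So what stands on the right? Two molecules, and the five-membered ring is gone. One is carbon dioxide, `O=[C:4]=[O:1]`, in which C4 bears two double-bonded oxygens. The other is `C[N-:9][N+:7]#[C:6]c1ccc(Br)cc1`, in which C6 is triple-bonded to N7, N7 bears a formal positive charge, and N9 bears a formal negative charge. The methyl group on N9 and the para-bromophenyl group on C6 are drawn unchanged on both sides, and no hydrogen takes part in any of these changes.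

In this class one molecule passes through the saddle point; level, geometries and harmonic frequencies: B3LYP-D3(BJ)/def2-SVP; an ideal gas, 298.15 K, 1 atm; barriers count from the reactant at its lowest located minimum. From electronic to Gibbs free energy a barrier adds three changes: zero-point energy, thermal enthalpy, and entropy times minus the temperature. A correction of -4.7 kcal/mol leads from 55.1 kcal/mol in electronic energy to 50.4 kcal/mol in free energy. By itself the entropy term is -2.2 kcal/mol: on one molecule's way to the saddle point, translation and nearly all rotation stay as they were. 83 reactions counted for the class: a median correction of -5.0 kcal/mol, four in five between -5.7 kcal/mol and -4.2 kcal/mol; here it lies inside that range. Taking 5.0 kcal/mol off the electronic barrier of each of these reactions gave the one in free energy to within 0.8 kcal/mol in at least four cases in five: the margin to keep. For this reaction the median correction gives 50.1 kcal/mol, the computed barrier 50.4 kcal/mol: a gap of 0.3 kcal/mol, inside the margin.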